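Acetyl and methyl groups stand on the two nitrogens of one reactant, and trifluoromethyl and methyl groups on the two alkyne carbons of the other, in the reaction `CC(=O)[N-:4][N+:2](C)=[CH2:3].C[C:8]#[C:7]C(F)(F)F>>CC(=O)[N:4]1[N:2](C)[CH2:3][C:7](C(F)(F)F)=[C:8]1C`. In `[CH2:3]=[N+:2](C)[N-:4]C(C)=O` the acetyl group is bonded to N4, which carries a formal negative charge, and a methyl group is bonded to N2, which carries a formal positive charge. N2 is doubly bonded to C3, a methylene end with two hydrogens and no other substituent. The chain N4, N2, C3 thus has two ends, N4 and C3, and these are the atoms that take up new bonds. In `C[C:8]#[C:7]C(F)(F)F` the triple bond joins C7 and C8. C7 bears the trifluoromethyl group and C8 bears a methyl group, so the two ends of the triple bond differ and two ring products can be drawn. The product `CC(=O)[N:4]1[C:8](C)=[C:7](C(F)(F)F)[CH2:3][N:2]1C` is the one in which C3 is bonded to C7 and N4 to C8. Two bonds form, C3-C7 and N4-C8. C3-N2 drops to a single bond, and the C7-C8 triple bond drops to a double bond. The nitrogen-nitrogen bond stays intact, and no atom leaves either reactant. Both formal charges are gone in the drawn product: N2 has three single bonds, to its methyl group, to N4 and to C3, and N4 has three single bonds, to the acetyl group, to N2 and to C8. Counting round the product ring gives N4, N2, C3, C7 and C8, five members, with the double bond between the two carbons that came from the alkyne. How high is the saddle point that separates these structures? Each number in a solvent rests on single points at the gas-phase geometries, in electronic energy at B3LYP-D3(BJ)/def2-SVP, and is set against the gas phase; the barrier is counted from the complex of the two partners; up to 0.5 kcal/mol counts as about the same. The calculation gives this step a barrier of 9.3 kcal/mol in the gas phase. For acetonitrile, the conductor-like model raises the barrier by 0.3 kcal/mol; SMD raises it by 0.4 kcal/mol: both count as about the same as in the gas phase. For toluene, the conductor-like model raises the barrier by 0.2 kcal/mol; SMD raises it by 0.4 kcal/mol: both count as about the same as in the gas phase. Between the two solvents in the conductor-like model the barrier differs by 0.1 kcal/mol, which counts as about the same. By charge is meant the IAO charge. The labelled atoms are N2, C3 and N4 of the three-atom chain and C7 and C8 of the triple bond; at them C3-C7 and N4-C8 form, C3-N2 drops to a single bond and the C7-C8 triple bond drops to a double bond. The labelled atoms bear 0.15 e less charge, whatever its sign, at the transition state than at the reactant end of the path. In every 100 steps computed alike whose labelled atoms bear over 0.10 e less charge, signs aside, at the transition state, acetonitrile in the conductor-like model lowers the barrier in 31, raises it in 32 and leaves it about the same in 37: this step belongs to the 37 with about the same barrier; in SMD acetonitrile leaves this step's barrier about the same.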